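The question asks which bonds change in this step and what barrier two kinds of calculation give for it. In `[CH:9]#[N+:7][CH2-:5].CC(=O)N[C:8](C)=[CH2:4]>>CC(=O)N[C@@:8]1(C)[CH2:5][N:7]=[CH:9][CH2:4]1`, C8 carries a methyl group and the nitrogen of an acetyl amide group, and that nitrogen bears one hydrogen; C4, the other end of the alkene double bond, is a methylene end with two hydrogens and no other group. The step drawn here, read from left to right, is a 1,3-dipolar cycloaddition of a nitrile ylide to an alkene.

The ylide `[CH:9]#[N+:7][CH2-:5]` is a chain of three heavy atoms: C9, with one hydrogen, is joined by a triple bond to N7, and N7 is joined by a single bond to C5, a methylene carbon. As drawn, N7 carries the positive formal charge and C5 the negative one, and the two carbon ends of the chain bear hydrogens and no other group. The alkene `CC(=O)N[C:8](C)=[CH2:4]` carries no formal charge. Its carbonyl group stands on the amide nitrogen and is unchanged in the product.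

Each end of the ylide meets one end of the alkene. The new bond C9-C4 forms, and the new bond C5-C8 forms. Two bonds form, both between carbon atoms, and no bond breaks. C4-C8 drops to a single bond.

The product `CC(=O)N[C@@:8]1(C)[CH2:5][N:7]=[CH:9][CH2:4]1` has a new five-membered ring. Its carbon-nitrogen double bond stands where the ylide had its triple bond, and the formal charges are gone. C8 now bears the methyl group, the amide nitrogen, C4 and C5, and it is a stereocentre, drawn with one configuration. C4 and C5 are ring methylene groups, and C9 keeps its one hydrogen.

Electronic energies in the gas phase, barriers from the separated molecules; both levels on geometries from B3LYP-D3(BJ)/def2-SVP. This step's barrier is 9.6 kcal/mol at M06-2X/def2-TZVP and 9.5 kcal/mol at ωB97M-V/def2-TZVP: it moves by -0.1 kcal/mol. Its class, 104 steps computed alike, has a median of -0.2 kcal/mol for that change, with eight of ten from -0.5 kcal/mol to +0.1 kcal/mol: this step lies inside that span. The class's median move, -0.2 kcal/mol, is small: what counts on a next step of this class computed alike is the allowance: the barrier at M06-2X/def2-TZVP with the median added came within 0.3 kcal/mol of the barrier at ωB97M-V/def2-TZVP in eight of ten or more of these steps. On this step itself 9.6 kcal/mol with the median added gives 9.4 kcal/mol, 0.1 kcal/mol from the 9.5 kcal/mol at ωB97M-V/def2-TZVP: within that allowance; with nothing added the two barriers lie 0.1 kcal/mol apart; this step is one of the 104 steps counted.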